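I begin with the drawn structure. `c1c2C[CH2:1][N:5]([C:2](/[CH:3]=[CH:7]/C(F)(F)F)=[O:6])[C@@H:4](c2sc1)COc1ccc(OC)cc1` I start at the methoxy end. That group sits on a benzene ring, and the opposite ring position carries another oxygen. This oxygen leads through a methylene to C4. C4 lies in a six-membered ring fused to a thiophene. From C4 I step to N5, which also holds C1. N5 is bonded to C2, and C2 carries O6 and the vinyl carbon C3. C3 is joined to C7, and C7 holds a trifluoromethyl group. My moving part is C2-N5. The motion is a rotation about the bond from carbon to nitrogen in a tertiary amide. I note the origin of every figure to come. Both geometries and energies were taken from a neural network potential, OrbMol v2.

The forecaster saw the drawing, the kind of step and a note on the starting form, and no number. It reasoned that twisting C2-N5 would break the partial double bond built by the N5 lone pair, and that the competing vinyl conjugation was roughly cancelled by the trifluoromethyl group making the carbonyl hungrier for that pair. With nothing polar around the gas-phase ground state, it settled on an ordinary tertiary amide barrier. It placed the aryloxymethyl arm on C4 roughly axial, and thought the crowding relieved at the twisted saddle offset some of the lost resonance. It saw C4 facing O6 at the start and facing the vinyl group at the end, a somewhat more crowded form that also lost a weak contact between O6 and the C4 hydrogen. As the axial arm already avoided the plane, it committed to an end lying slightly uphill. At the saddle it pictured N5 pyramidal and the axis stretched toward a single bond.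

Now I follow the calculation. The side of O6 is held by C4 in the form it leaves and by C1 in the form it reaches. The dihedral angle O6-C2-N5-C1 runs from about 180° through 55° at the transition state to about 25°. The torsion O6-C2-N5-C4 moves from about 5° through -67° at the saddle to about 170°. At the saddle point both groups on N5 lean toward O6, one on each face of the carbonyl plane. C2-N5 moves from 1.36 Å in the form it leaves to 1.44 Å in the transition state and to 1.37 Å in the form it reaches. For the axis at the transition state the guess, 1.44 Å, equals what was computed. The angle sum at N5 reads about 330° at the transition state, against 360° in the form it leaves and 351° in the form it reaches. C2-O6 is 1.22 Å in the form it leaves, 1.21 Å at the saddle and 1.22 Å in the form it reaches. The tilt about C2-C3, counted from flat, moves from about 10° through about 0° in the transition state to about 30°. OrbMol v2 was trained to match ωB97M-V in def2-TZVPD. I turn to the energies. Gas-phase electronic energy is meant, counted from the starting form. I find a barrier of 14.6 kcal/mol. The path started from a single initial conformer. For the barrier the guess stood at 16.0 kcal/mol, 1.4 kcal/mol too high. The end lies 6.8 kcal/mol above the start. For the end minus the start the guess came to 0.7 kcal/mol, 6.1 kcal/mol too low. I also log a barrier of 7.8 kcal/mol for the way back. Only one of the two ways over the top was followed.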